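Look at the groups next to the reacting atoms in `CC(=O)[N-:6][N+:9](C)=[CH2:2].CC[C:5]#[CH:7]>>CC[C:5]1=[CH:7][N:6](C(C)=O)[N:9](C)[CH2:2]1`: an acetyl group on N6, a methyl group on N9, an ethyl group on C5. The step drawn here, read from left to right, is a 1,3-dipolar cycloaddition of an azomethine imine to an alkyne. What are the two molecules on the left? The azomethine imine `[CH2:2]=[N+:9](C)[N-:6]C(C)=O` is a chain of three atoms, C2, N9 and N6, with C2 a methylene end double-bonded to N9; N9 has a formal positive charge and N6 a formal negative one. The alkyne `[CH:7]#[C:5]CC` is a four-carbon chain with the triple bond C5-C7 at its end and one hydrogen on C7. And the right side? You find one molecule, `CC[C:5]1=[CH:7][N:6](C(C)=O)[N:9](C)[CH2:2]1`, a five-membered ring of C5, C7, N6, N9 and C2, with no formal charges. Which bonds are new? Two bonds form: C2-C5 joins the methylene end to the carbon with the ethyl group, and N6-C7 joins the nitrogen with the acetyl group to the carbon with the hydrogen. What becomes of the bonds already there? C2-N9 drops to a single bond, and C5-C7, triple on the left, is a double bond on the right. The comparison is of electronic energies in the gas phase; by reaction energy is meant the difference between the separate, relaxed molecules of the two sides; both levels are run on one set of geometries, from B3LYP-D3(BJ)/def2-SVP. For this step the calculation gives a reaction energy of -56.7 kcal/mol at B3LYP/def2-SVP and of -64.2 kcal/mol at B3LYP-D3(BJ)/def2-SVP; the shift is -7.5 kcal/mol. Over 137 counted steps of this class, the shift has its median at -7.9 kcal/mol; -9.4 kcal/mol to -6.8 kcal/mol holds eight of ten; this step is among those counted and lies inside that span. For a further step of this class, take 7.9 kcal/mol off its reaction energy at B3LYP/def2-SVP to estimate the one at B3LYP-D3(BJ)/def2-SVP, allowing 1.5 kcal/mol (how far the span above reaches from its median); that margin is on the change of level alone. This step by the rule: -56.7 kcal/mol less 7.9 kcal/mol comes to -64.6 kcal/mol; at B3LYP-D3(BJ)/def2-SVP the calculation gives -64.2 kcal/mol; the difference, 0.4 kcal/mol, is inside the margin.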